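Question: for the cycloaddition `C/[N+:6]([CH2-:9])=[CH:5]/C#N.CN(C)C(=O)[CH:4]=[CH2:8]>>CN(C)C(=O)[C@@H:4]1[CH2:9][N:6](C)[C@H:5](C#N)[CH2:8]1`, follow the exo path, with the amide carbonyl s-cis to the alkene double bond, from the reactant end to the product end and state where the transition state lies, how the two new bonds develop and how high the barrier is.

Answer. Start with the groups on the reacting atoms. In the ylide `C/[N+:6]([CH2-:9])=[CH:5]/C#N` the positively charged nitrogen N6 carries a methyl group and stands between two carbons. C9 is a methylene end with the formal negative charge. C5 is drawn with a double bond to N6 and bears one hydrogen and the cyano group. In the alkene `CN(C)C(=O)[CH:4]=[CH2:8]` C8 is the unsubstituted methylene end, and C4 bears one hydrogen and the carbonyl carbon of the dimethylamide group.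

The product `CN(C)C(=O)[C@@H:4]1[CH2:9][N:6](C)[C@H:5](C#N)[CH2:8]1` is a five-membered ring made of one nitrogen and four carbons. Its connectivity tells which bonds must change. C5-C8 forms, which joins the carbon with the cyano group to the methylene end of the alkene. C9-C4 forms, which joins the methylene end of the ylide to the carbon next to the amide carbonyl. C8-C4 drops to a single bond, and so does C5-N6. In the product the formal charges on N6 and C9 are gone, the cyano group sits on the ring carbon beside nitrogen, and the amide group sits on a ring carbon that has no bond to nitrogen.

Three things are open. How far apart are the two pairs of carbons at the start of the stretch in which the bonds change, and how far at its end? Where on that stretch does the transition state lie? How high is the barrier?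

Two conventions come before any number. For the bonds, bond orders are Wiberg bond orders in the IAO basis. For the energies, the level is B3LYP-D3(BJ)/def2-SVP in the gas phase and the energies are given in electronic energy, unless something else is named; a barrier is counted from the complex of the two partners.

At the reactant end, look at the two carbon-carbon distances between the partners: at 2% of the stretch of the path in which the bonds change the electronic energy at B3LYP-D3(BJ)/def2-SVP in the gas phase is 0.9 kcal/mol above the complex of the two partners, with C5-C8 at 2.77 Å (bond order 0.09), C9-C4 at 2.82 Å (0.07).

Next comes the position of the saddle point on this stretch. The calculation finds that the transition state lies at 35% of the stretch of the path in which the bonds change, and judged by how far the bond changes have come, the transition state is early. As to the number of stages, the path runs in one stage.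

How do the two new bonds develop along it? Each bond has its own midpoint of change. C5-C8 reaches half of its change at 51% of the stretch of the path in which the bonds change. C9-C4 reaches half of its change at 58% of that stretch.

Now the height of the climb. The path itself has a barrier in electronic energy above the complex of the two partners at B3LYP-D3(BJ)/def2-SVP in the gas phase that comes to 2.9 kcal/mol. A single-point energy on the same geometries yields a barrier in electronic energy above the complex of the two partners at ωB97M-V/def2-TZVP//B3LYP-D3(BJ)/def2-SVP in the gas phase that comes to 4.0 kcal/mol.

What remains is the product end, where the ring is closing. The things to look at there are again the lengths and bond orders of the two new bonds, and the energy relative to the starting complex: at 97% of the stretch of the path in which the bonds change the electronic energy at B3LYP-D3(BJ)/def2-SVP in the gas phase is 37.4 kcal/mol below the complex of the two partners, with C5-C8 at 1.65 Å (bond order 0.92), C9-C4 at 1.73 Å (0.88).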